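Reading `O=C1C=CC(=O)[CH:4]=[C:2]1Br.FC(F)(F)[C:5](=[O:10])[O:7][OH:6]>>O=C1C=CC(=O)[C@@H:4]2[C@@:2]1(Br)[O:6]2.FC(F)(F)[C:5]([OH:10])=[O:7]` as drawn: C2 carries a bromine and is bonded to one ring carbonyl carbon, and C4 carries a hydrogen and is bonded to the other ring carbonyl carbon. As drawn, from left to right, this step is an epoxidation of an alkene by a peracid (the Prilezhaev reaction).

The alkene partner, `O=C1C=CC(=O)[C:2](Br)=[CH:4]1`, is a bromobenzoquinone: a six-membered ring with two carbonyl groups opposite each other and two ring double bonds. The one between C2 and C4 is the reacting one. The other carries no labels and has a hydrogen on each of its carbons. The peracid, `[O:10]=[C:5]([O:7][OH:6])C(F)(F)F`, has a trifluoromethyl group on C5. C5 is doubly bonded to O10 and singly bonded to O7, O7 is bonded to O6, and O6 bears H6.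

Three bonds form and two break in this step. O6 is the oxygen handed over to the alkene: C2-O6 and C4-O6 form, O6-O7 breaks, and C2-C4 drops to a single bond. H6 changes oxygens as well: O6-H6 breaks and H6-O10 forms. At C5, the two oxygens swap roles: C5-O10 drops to a single bond and O7-C5 rises to a double bond. The peroxide oxygen O7 is now the carbonyl oxygen, and O10 is now the hydroxyl oxygen.

New in `O=C1C=CC(=O)[C@:2]2(Br)[O:6][C@H:4]12` is a three-membered ring of C2, C4 and O6, fused to the six-membered ring. C2 now bears bromine and O6, and C4 bears hydrogen and O6. Both ring carbonyl groups and the unlabelled ring double bond stay as drawn. The other product, `O=C(O)C(F)(F)F`, is trifluoroacetic acid.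

The geometries come from B3LYP-D3(BJ)/def2-SVP; the barriers, electronic energies in the gas phase, count from the separated molecules. At B3LYP-D3(BJ)/def2-SVP this step's barrier is 13.5 kcal/mol, at B3LYP-D3(BJ)/def2-TZVP 16.1 kcal/mol: a move by +2.6 kcal/mol. Its class, 176 steps computed alike, has a median of +1.9 kcal/mol for that change, with eight of ten from +0.8 kcal/mol to +3.0 kcal/mol: this step lies inside that span. In eight of ten or more of these steps the class's median, added to the barrier at B3LYP-D3(BJ)/def2-SVP, gave the barrier at B3LYP-D3(BJ)/def2-TZVP to within 1.1 kcal/mol: on a next step of the class computed alike allow for that much. For this step too the sum came within the allowance: 15.4 kcal/mol, 0.7 kcal/mol from its barrier at B3LYP-D3(BJ)/def2-TZVP; taken as it is, the barrier at B3LYP-D3(BJ)/def2-SVP misses that at B3LYP-D3(BJ)/def2-TZVP by 2.6 kcal/mol; this step is itself among the 176 steps counted.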